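Start with the bonds, and read them off the step as drawn: `Cl[C:5]1=[C:7](c2ccc(Br)cc2)[O:4][C:8](=[O:9])[C:2]1=[O:10]>>[O+:9]#[C-:8].Cl[C:5]([C:7](c1ccc(Br)cc1)=[O:4])=[C:2]=[O:10]`. Two bonds break, O4-C8 and C8-C2, and no bond forms. The ring of the reactant has five atoms: C2, C5, C7, O4 and C8. Chlorine sits on C5 and the bromophenyl group on C7, while O9 is double-bonded to C8 and O10 to C2. What becomes of C8? It leaves the ring and takes O9 with it, as carbon monoxide, and C8-O9 rises to a triple bond. What stays behind is an open chain: O4-C7 rises to a double bond, C5-C7 drops to a single bond, and C2-C5 rises to a double bond. The step drawn here, read from left to right, is a loss of carbon monoxide from a furan-2,3-dione to an alpha-oxoketene.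

Now, what do you want to know about this step? How high is the barrier, what is the reaction energy, and what does each level of theory give for them? The saddle point and the minima on both sides were optimised at B3LYP-D3(BJ)/def2-SVP, and every other level you meet today is a single point on those structures. Energies are given in electronic energy at B3LYP-D3(BJ)/def2-SVP in the gas phase and a barrier is counted from the reactant at its lowest located minimum, unless something else is named. For the climb to the saddle point, the calculation gives a barrier that comes to 35.2 kcal/mol in electronic energy above the reactant at its lowest located minimum at B3LYP-D3(BJ)/def2-SVP in the gas phase. Between the two sides of the step you have a reaction energy that comes to 29.0 kcal/mol in electronic energy between the separate, relaxed molecules of the two sides at B3LYP-D3(BJ)/def2-SVP in the gas phase.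

Which level comes next? Keep the basis set, swap the functional, and you find a barrier that comes to 42.3 kcal/mol in electronic energy above the reactant at its lowest located minimum at PBE0-D3(BJ)/def2-SVP//B3LYP-D3(BJ)/def2-SVP in the gas phase. For the two sides of the step, you get a reaction energy that comes to 37.1 kcal/mol in electronic energy between the separate, relaxed molecules of the two sides at PBE0-D3(BJ)/def2-SVP//B3LYP-D3(BJ)/def2-SVP in the gas phase. Set against B3LYP-D3(BJ)/def2-SVP, PBE0-D3(BJ)/def2-SVP//B3LYP-D3(BJ)/def2-SVP raises the barrier, counted from the reactant at its lowest located minimum, by 7.1 kcal/mol; both barriers are in electronic energy in the gas phase.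

Now take the two levels that share a basis set with each other. The step has a barrier that comes to 35.6 kcal/mol in electronic energy above the reactant at its lowest located minimum at ωB97X-D/def2-TZVP//B3LYP-D3(BJ)/def2-SVP in the gas phase. Its two sides stand at a reaction energy that comes to 22.7 kcal/mol in electronic energy between the separate, relaxed molecules of the two sides at ωB97X-D/def2-TZVP//B3LYP-D3(BJ)/def2-SVP in the gas phase. Set against B3LYP-D3(BJ)/def2-SVP, ωB97X-D/def2-TZVP//B3LYP-D3(BJ)/def2-SVP moves the barrier, counted from the reactant at its lowest located minimum, by 0.4 kcal/mol: the two values count as about the same; both barriers are in electronic energy in the gas phase. And the second of the pair? You read a barrier that comes to 32.8 kcal/mol in electronic energy above the reactant at its lowest located minimum at ωB97M-V/def2-TZVP//B3LYP-D3(BJ)/def2-SVP in the gas phase. Beside it stands a reaction energy that comes to 20.3 kcal/mol in electronic energy between the separate, relaxed molecules of the two sides at ωB97M-V/def2-TZVP//B3LYP-D3(BJ)/def2-SVP in the gas phase. Set against B3LYP-D3(BJ)/def2-SVP, ωB97M-V/def2-TZVP//B3LYP-D3(BJ)/def2-SVP lowers the barrier, counted from the reactant at its lowest located minimum, by 2.4 kcal/mol; both barriers are in electronic energy in the gas phase.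

That leaves the one level here with a basis set all its own. For the saddle point you find a barrier that comes to 36.2 kcal/mol in electronic energy above the reactant at its lowest located minimum at M06-2X/6-31G(d)//B3LYP-D3(BJ)/def2-SVP in the gas phase. For the two sides, the last entry is a reaction energy that comes to 26.6 kcal/mol in electronic energy between the separate, relaxed molecules of the two sides at M06-2X/6-31G(d)//B3LYP-D3(BJ)/def2-SVP in the gas phase.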